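The dimethylcarbamoyl member: `CN(C)C(=O)[C@H:2]1[CH2:9][C:8](=O)[O:3]1>>CN(C)C(=O)[CH:2]=[CH2:9].O=[C:8]=[O:3]`. The 4-pyridyl member: `O=[C:8]1[CH2:9][C@H:2](c2ccncc2)[O:3]1>>O=[C:8]=[O:3].c1cc([CH:2]=[CH2:9])ccn1`.

Read from left to right, both reactions drawn here are of one class: each is a loss of carbon dioxide from a beta-lactone ([2+2] cycloreversion to an alkene).

The single change between the two structures is the group on C2: the dimethylcarbamoyl member carries an amide carbonyl carbon there, with two methyl groups on the amide nitrogen, and the 4-pyridyl member carries a pyridine ring, joined through the ring carbon opposite its nitrogen. Each reactant contains a four-membered ring of three carbons and one oxygen. Around this ring the atoms run C2, C9, C8, O3, and O3 is bonded back to C2. C8 is the lactone carbonyl carbon, C9 is a methylene carbon, and C2 bears one hydrogen beside the changed group. In both reactions two ring bonds break, C9-C8 and C2-O3. C9-C2 rises to a double bond, and O3-C8 rises to a double bond. The changed group thus sits directly on a reacting atom, C2, which loses its bond to O3. The products are carbon dioxide, built from C8, O3 and the carbonyl oxygen, and an alkene with its double bond between C2 and C9. C9 becomes a methylene end, and C2 retains its hydrogen and the changed group.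

No lower barrier is named where the two lie within 1.0 kcal/mol; the zero of both barriers is the reactant at its lowest located minimum; each structure is optimised at B3LYP-D3(BJ)/def2-SVP, and the harmonic frequencies are computed on it at the same level; every barrier below is computed at B3LYP-D3(BJ)/def2-SVP in the gas phase; for the free energies every molecule counts as an ideal gas at 1 atm and 298.15 K.

In electronic energy one finds a barrier of 38.4 kcal/mol for the dimethylcarbamoyl member and of 35.2 kcal/mol for the 4-pyridyl member; the gap is 3.2 kcal/mol, and the lower barrier is the 4-pyridyl member's.

In free energy the calculation gives 35.3 kcal/mol for the dimethylcarbamoyl member and 32.1 kcal/mol for the 4-pyridyl member, a gap of 3.2 kcal/mol with the 4-pyridyl member as the lower.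

The barriers move by -3.1 kcal/mol for the dimethylcarbamoyl member and by -3.1 kcal/mol for the 4-pyridyl member between electronic energy and free energy: taken as the 4-pyridyl member's barrier less the dimethylcarbamoyl member's, the gap is -3.2 kcal/mol before the change and after, the same to the tenth.

With 196 pairs of 106 reactions of this class counted, 3.1 kcal/mol is the median size of a barrier's move and 0.3 kcal/mol that of a gap's; eight of ten gaps move by 0.7 kcal/mol or less; counted over the 151 pairs whose gap is called in electronic energy: the same order in free energy in 142, the other order in none, too close to call in 9; the count takes in this pair too.

As for a further pair of this class, the gap in free energy is usually found within 0.7 kcal/mol of the gap in electronic energy; a single barrier is another matter: its median move, 3.1 kcal/mol, is at least twice the gap's, 0.3 kcal/mol; these numbers are on the change of the kind of energy alone, not on how true the harmonic treatment is.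

The gap of this pair moves by 0.0 kcal/mol, which lies within the 0.7 kcal/mol that covers eight cases of ten; and the order stands: the lower barrier is the 4-pyridyl member's in electronic energy and in free energy.

How often such an estimate holds was counted on some computed cases of the class; for further cases it may hold less often.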